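`OC(c1cc(ccc1)[CH2:1][N:2]([C:6]([c:4]1ccc2c(CCO2)c1)=[O:5])[C@H:3](C)c1ccc(F)cc1)=O`
`c1cc(O)c2n[c:7]([C:11](=[O:10])[N:9]([CH2:13]C#N)[CH2:12]c3ccccc3)[cH:8]cc2c1`

The part that moves is C6-N2 in `OC(c1cc(ccc1)[CH2:1][N:2]([C:6]([c:4]1ccc2c(CCO2)c1)=[O:5])[C@H:3](C)c1ccc(F)cc1)=O`, case A, and C11-N9 in `c1cc(O)c2n[c:7]([C:11](=[O:10])[N:9]([CH2:13]C#N)[CH2:12]c3ccccc3)[cH:8]cc2c1`, case B. The step, each time, is a rotation about the carbon-nitrogen bond of a tertiary amide. At each axis the carbonyl carbon carries an aromatic ring, and the nitrogen carries two carbon groups besides. The source of the energies and coordinates is a neural network potential named OrbMol v2. At the carbonyl, the drawings part ways: C4 of case A belongs to a benzene ring fused to an oxygen-bearing ring, while C7 of case B belongs to a quinoline and is bonded to its ring nitrogen. On the nitrogen, case A holds C3, a branched carbon with a methyl and a fluorophenyl group, beside C1, a methylene leading to a benzene ring with a carboxylic acid. Case B holds two methylenes instead, C12 leading to a phenyl ring and C13 leading to a nitrile. The quinoline of case B also bears a hydroxyl group on its outer ring. The potential was built to copy ωB97M-V/def2-TZVPD. Which of the two has to climb higher? Gas-phase electronic energy is meant, measured from the starting minimum. The calculation gives a barrier of 12.8 kcal/mol for case A. A single starting conformer stands behind each barrier. Now watch the two groups on the nitrogen. C3 and C1 of case A trade places: C3 is on the side of O5 at the start, C1 at the end. Then read the axis bond itself. C6-N2 of case A moves from 1.37 Å through 1.43 Å at the transition state to 1.38 Å. Look one bond along as well, toward the fused ring. A turn about C6-C4 of case A comes with the motion. Counted from the start, the final form of case A is 3.7 kcal/mol higher. Now read the second drawing in the same order, where the path crosses a barrier of 17.8 kcal/mol for case B. C12 and C13 of case B trade places: C12 is on the side of O10 at the start, C13 at the end. Two torsions follow that swap from either side of the nitrogen. The torsion angle O10-C11-N9-C13 of case B goes from about 160° at the start to 70° at the saddle point and to about 0° at the end. The torsion O10-C11-N9-C12 of case B reads -70° at the saddle point, against about 5° at the start and about -165° at the end. At the saddle point C12 and C13 of case B straddle the carbonyl plane and lean toward O10. Next come the axis bond, the nitrogen and the carbonyl. At the start C11-N9 of case B is 1.37 Å, at the transition state 1.43 Å, at the end 1.36 Å. The total of the bond angles around N9 of case B reads about 345° at the saddle point, against 357° at the start and 358° at the end. C11-O10 of case B goes from 1.22 Å at the start to 1.20 Å in the transition structure and to 1.22 Å at the end. The bond to the quinoline deserves its own check. C11-C7 of case B is 1.51 Å at all three points. C11-C7 of case B turns as well on the way. At the saddle point the twist about C11-C7 (zero when flat) of case B comes to about 0°; it is about 45° at the start and about 40° at the end. The end of case B lies at 0.0 kcal/mol against the start, which counts as level. A single way over the top was computed per molecule, and others may exist. Now your answer can be read straight off the two climbs. Case B has the higher barrier, 5.0 kcal/mol above that of case A. Before you credit that gap to any one group, reread both drawings. The molecules differ in more than the groups next to the axis.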